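Here is the step, `O=[C:3]1[CH2:1][C@@:8](c2c(F)c(F)c(F)c(F)c2F)(C(F)(F)F)[O:6]1>>O=[C:3]=[O:6].Fc1c(F)c(F)c([C:8](C(F)(F)F)=[CH2:1])c(F)c1F`: how far along its path does the saddle point lie, and does this step go with its class?

Take what the structures show as drawn. The carbon C8 bears two groups beyond its ring bonds: a pentafluorophenyl ring, with fluorine on all five of its free positions, and a trifluoromethyl group. Its two remaining bonds go to C1 and O6, so C8 carries no hydrogen and, with four different neighbours, is a stereocentre. Its neighbour C1 is a plain methylene, with two hydrogens beside its bonds to C8 and C3. The atom C3 is a carbonyl carbon: it holds a doubly bonded oxygen outside the ring and is joined to C1 and O6. The ring oxygen O6 bridges C3 and C8 and bears no substituent of its own. Both fluorinated groups therefore stand on one atom, C8.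

The reactant `O=C1C[C@@](c2c(F)c(F)c(F)c(F)c2F)(C(F)(F)F)O1` is a four-membered ring of three carbons and one oxygen.

As drawn, from left to right, this step is a loss of carbon dioxide from a beta-lactone ([2+2] cycloreversion to an alkene).

Now go round the ring bond by bond. Two of its bonds break: C1-C3 breaks, and C8-O6 breaks. The other two ring bonds stay in place and change their order: C1-C8 rises to a double bond, and O6-C3 rises to a double bond. The piece made of C3 and O6, together with the carbonyl oxygen on C3, leaves as carbon dioxide, `O=[C:3]=[O:6]`. The piece made of C1 and C8 stays behind as the alkene `[CH2:1]=[C:8](c1c(F)c(F)c(F)c(F)c1F)C(F)(F)F`. In that alkene, C1 is a methylene end doubly bonded to C8, and C8 bears the pentafluorophenyl ring and the trifluoromethyl group, as it did in the reactant. With three neighbours in place of four, C8 is a stereocentre no longer. The carbon-fluorine bonds appear unaltered on both sides of the arrow, and the two groups stay attached to C8 throughout the drawn change.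

Energies are electronic, at B3LYP-D3(BJ)/def2-SVP in the gas phase, counted from the minimum at the reactant end of the path; how far a bond has come means the share made of its change in Wiberg bond order between the path's two ends. This step's barrier is 36.7 kcal/mol and its reaction energy -21.6 kcal/mol. The saddle point in numbers: C1-C3 1.75 Å (bond order 0.59) and C8-O6 2.19 Å (bond order 0.18). The 142 steps of its class, computed alike, have a median of 59% for how far the two breaking bonds have come at the saddle point, and eight of ten lie between 57% and 60%; here it is 59% on the mean: this step lies at that median. Halved at the median of their reaction energies, -14.7 kcal/mol, these steps show a median of 59% at the saddle points of the more downhill half and of 59% in the other half: within a point of each other: in this class the two halves do not part; this step is of the more downhill half. Beside two other classes computed alike, from the most downhill on, each with its median reaction energy and the median of how far the bonds have come at its saddle points: a 1,3-dipolar cycloaddition of an azomethine imine to an alkyne, 57 steps: -58.7 kcal/mol, 24%; this step's class, 142 steps: -14.7 kcal/mol, 59%; a [2+2] cycloreversion of a cyclobutanone to a ketene and an alkene, 32 steps: +22.7 kcal/mol, 52%. In 0 of every 100 steps of this step's class the bond that stands in C1-C3's place is further along at the saddle point than the one in C8-O6's, in 98 the other way round; in 2 the two are level or no call can be made; in this step C8-O6 is the further along. On a next step of this step's class allow for 2 points to either side of the class's median: eight of ten or more of its steps lie within that. This step's barrier is better taken from ωB97M-V/def2-TZVP, which on the same geometries gives 45.2 kcal/mol.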